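Bonds to make and break in `CC(C)/[C:7](C)=[S+:4]/[O-:1].FC(F)(F)[C:2]#[CH:5]>>CC(C)[C@:7]1(C)[S:4][O:1][CH:5]=[C:2]1C(F)(F)F`: C7-C2 forms, O1-C5 forms, C7-S4 drops to a single bond, C2-C5 drops to a double bond, and no bond breaks outright. As drawn, from left to right, this step is a 1,3-dipolar cycloaddition of a sulfine (a thiocarbonyl oxide) to an alkyne.

Now the partners, one at a time. The sulfine carbon, C7, bears a methyl group and an isopropyl group and is double-bonded to S4. S4 is bonded to O1. As drawn, S4 carries a formal plus charge and O1 a formal minus charge, and C7 carries no formal charge. So the reacting unit of the sulfine is the chain C7, S4, O1, and the two new bonds land on C7 and O1, the atoms at its two ends.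

The alkyne has its triple bond between C2 and C5. C2 bears the trifluoromethyl group. C5 bears the one hydrogen of the molecule, so this is a terminal alkyne. The two alkyne carbons carry different substituents, so the orientation in the drawing is worth writing down: C7 pairs with C2, the carbon with the trifluoromethyl group, and O1 pairs with C5, the carbon with the hydrogen. The methyl, isopropyl and trifluoromethyl groups carry no labels on their own atoms, and none of their bonds is among those that change.

Two molecules go in and one comes out. New in the product is a five-membered ring of C7, S4, O1, C5 and C2, drawn with no formal charges. C7 is now a stereocentre bearing the methyl group, the isopropyl group, S4 and C2. C2 keeps the trifluoromethyl group and C5 keeps its hydrogen, and these two carbons are the alkene unit of the ring.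

In this class two molecules meet at the saddle point; level, geometries and harmonic frequencies: B3LYP-D3(BJ)/def2-SVP; ideal gases, 298.15 K, 1 atm each; barriers count from the separated molecules. Added here are the changes in zero-point energy and thermal enthalpy and the entropy term, which is minus the temperature times the change in entropy. A correction of +14.8 kcal/mol leads from 8.3 kcal/mol in electronic energy to 23.1 kcal/mol in free energy. Two molecules become one unit at the saddle point, so free motion turns into vibration: the entropy term alone comes to +14.3 kcal/mol. In the 615 reactions counted for this class the median correction is +13.8 kcal/mol, four in five from +12.6 kcal/mol to +15.3 kcal/mol; here it lies inside that range. For a further reaction of the class: its electronic barrier plus 13.8 kcal/mol, margin 1.5 kcal/mol: enough in at least four of five counted reactions. For this reaction the sum is 22.1 kcal/mol, the computed barrier 23.1 kcal/mol: a gap of 1.0 kcal/mol, inside the margin. The def2-SVP basis is too small for the bonds of oxidised sulfur. On the same geometries the more reliable ωB97M-V/def2-TZVP gives this step an electronic barrier of 19.5 kcal/mol.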